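`O=c1o[cH:3][cH:9][c:2](C(F)(F)F)[cH:1]1.FC(F)(F)[C:7]#[CH:5]>>O=C1O[C@H:3]2[CH:9]=[C:2](C(F)(F)F)[C@@H:1]1[CH:5]=[C:7]2C(F)(F)F`

`O=c1o[cH:3][cH:9][c:2](C(F)(F)F)[cH:1]1.[CH:5]#[CH:7]>>O=C1O[C@@H:3]2[CH:9]=[C:2](C(F)(F)F)[C@H:1]1[CH:5]=[CH:7]2`

As drawn, from left to right, either reaction is a Diels-Alder reaction of a 2-pyrone with an alkyne.

Same in both: the pyrone, a six-membered ring of five carbons and one oxygen, with a carbonyl group on a carbon beside the ring oxygen and a trifluoromethyl group on the ring. Going round from the other side of the ring oxygen: C3, then C9, then C2, which bears that trifluoromethyl group, then C1, which is bonded to the carbonyl carbon. C1, C2, C9 and C3 are the diene, with C1 and C3 as its ends. The partner is an alkyne with C5 and C7 as its two carbons.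

Bond changes, for both reactions: C1-C5 forms and C3-C7 forms, and no bond breaks as drawn. C2-C9 rises to a double bond, C1-C2 and C9-C3 each drop to a single bond, and C5-C7 drops to a double bond.

The one change is on the alkyne. The trifluoromethyl member has a trifluoromethyl group on C7 and a hydrogen on C5. The hydrogen member is plain acetylene, with a hydrogen on each carbon. The varied group therefore stands directly on a reacting atom, the one that gains the C3-C7 bond.

Products: bridged bicyclic lactones with C1 and C3 as bridgeheads. The three two-atom bridges are C2-C9, C5-C7, and the carbonyl carbon with the ring oxygen. The trifluoromethyl member's product carries trifluoromethyl groups on C2 and C7, the hydrogen member's on C2 alone.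

The energies at both levels rest on the geometries optimised at B3LYP-D3(BJ)/def2-SVP; the numbers compared are electronic energies in the gas phase; which barrier is the lower is said only for gaps over 1.0 kcal/mol; both members' barriers are counted from the separated molecules.

The trifluoromethyl member comes to a barrier of 14.2 kcal/mol at B3LYP-D3(BJ)/def2-SVP, the hydrogen member to one of 17.7 kcal/mol; the gap is 3.5 kcal/mol, and the lower barrier is the trifluoromethyl member's.

At B3LYP-D3(BJ)/def2-TZVP one finds a barrier of 18.2 kcal/mol for the trifluoromethyl member and of 20.7 kcal/mol for the hydrogen member; between the two lies a gap of 2.5 kcal/mol, the trifluoromethyl member being the lower.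

With the change of level the trifluoromethyl member's barrier moves by +4.0 kcal/mol and the hydrogen member's by +3.0 kcal/mol: the gap (the hydrogen member's barrier less the trifluoromethyl member's) goes from +3.5 kcal/mol to +2.5 kcal/mol and so moves by 1.0 kcal/mol.

For the 533 pairs counted in this class, which 315 reactions make up, the sizes of the moves have these medians: 3.7 kcal/mol for a barrier, 0.5 kcal/mol for a gap; for eight of ten gaps the move is 1.0 kcal/mol or less; among the 344 pairs with a called gap at B3LYP-D3(BJ)/def2-SVP the order is the same at B3LYP-D3(BJ)/def2-TZVP for 296, the other way round for none and too close to call for 48; this pair is one of those counted.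

As for a further pair of this class, take the gap at B3LYP-D3(BJ)/def2-SVP as the estimate of the gap at B3LYP-D3(BJ)/def2-TZVP, usually to within 1.0 kcal/mol; the barriers themselves move at least twice as far: 3.7 kcal/mol in the median against 0.5 kcal/mol; what is counted is what the change of level does to a pair's gap, not the error of either level.

The gap of this pair moves by 1.0 kcal/mol, which lies within the 1.0 kcal/mol that covers eight cases of ten; the trifluoromethyl member has the lower barrier at B3LYP-D3(BJ)/def2-SVP and at B3LYP-D3(BJ)/def2-TZVP alike: the order holds.

How often such an estimate holds was counted on some computed cases of the class; for further cases it may hold less often.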